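How far along its path does the saddle point of this step lie, and where does that place it among steps of the same kind?

Start with the groups on the reacting atoms, read straight from the drawing: `Clc1ccc([C:4]([CH:2]=[C:6]=[O:7])=[O:9])cc1.FC(F)(F)[CH:3]=[O:8]>>FC(F)(F)[C@@H:3]1[O:9][C:4](c2ccc(Cl)cc2)=[CH:2][C:6](=[O:7])[O:8]1`. In the first molecule, `Clc1ccc([C:4]([CH:2]=[C:6]=[O:7])=[O:9])cc1`, C6 is the central carbon of a ketene: it carries O7 by a double bond and C2 by a double bond, and it has no other substituent. C2 bears one hydrogen and links the ketene to C4. C4 is a ketone carbon: it carries O9 by a double bond, and its third neighbour is a benzene ring with a chlorine on the ring carbon opposite C4. The partner, `FC(F)(F)[CH:3]=[O:8]`, is an aldehyde. Its carbonyl carbon, C3, bears one hydrogen and a trifluoromethyl group, and O8 is doubly bonded to C3. So the first molecule offers the chain O9, C4, C2, C6, four atoms in a row, and the second brings the two atoms C3 and O8.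

As drawn, from left to right, this step is a [4+2] cycloaddition of an alpha-oxoketene with a carbonyl compound to a 1,3-dioxin-4-one.

Now follow the atoms. Two bonds form. O9-C3 is a new bond: the ketone oxygen of the first molecule joins the aldehyde carbon. C6-O8 is the other new bond: the aldehyde oxygen joins the ketene carbon. No bond breaks outright; the remaining changes run along the chain and the aldehyde. O9-C4 drops to a single bond. C4-C2 rises to a double bond. C2-C6 drops to a single bond. C3-O8 drops to a single bond.

Read around the product, `[O:7]=[C:6]1[CH:2]=[C:4](c2ccc(Cl)cc2)[O:9][C@@H:3](C(F)(F)F)[O:8]1`, and the ring has six atoms: C3, O9, C4, C2, C6 and O8, with O8 bonded back to C3. C3 now carries four different neighbours: its hydrogen, the trifluoromethyl group, O8 and O9, and it is drawn with one definite configuration. C4 keeps the chlorine-bearing benzene ring and C2 keeps its hydrogen. O7 stays on C6 as the carbonyl oxygen, beside O8 in the ring.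

A bond's progress is the share made of its change in Wiberg bond order from end to end of the path; the energies, electronic, in the gas phase, at B3LYP-D3(BJ)/def2-SVP, count from the complex of the two partners. 6.7 kcal/mol is the barrier, -26.2 kcal/mol the reaction energy. The saddle point in numbers: O9-C3 2.02 Å (bond order 0.26) and C6-O8 2.15 Å (bond order 0.17). The 91 steps of its class, computed alike, have a median of 24% for how far the two forming bonds have come at the saddle point, and eight of ten lie between 21% and 31%; here it is 21% on the mean: this step lies at the lower edge of that span, within a point of its end. Halved at the median of their reaction energies, -23.1 kcal/mol, these steps show a median of 23% at the saddle points of the more downhill half and of 27% in the other half: in this class the bonds have come less far at the saddle points of the more downhill steps; this step is of the more downhill half. Three classes computed alike, in the order of their median reaction energies, each with that median and with the median of how far the bonds have come at its saddle points: a 1,2-shift of hydrogen in a singlet carbene, 74 steps: -53.6 kcal/mol, 48%; this step's class, 91 steps: -23.1 kcal/mol, 24%; a retro-hetero-Diels-Alder loss of sulfur dioxide from a sultine to a diene, 63 steps: +7.4 kcal/mol, 56%. A next step of this step's class has 7 points to allow for around the class's median: eight of ten or more of its steps keep within that; less far the more downhill that next step is.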